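Two bonds have to be made in `CC(=O)/[CH:4]=[N+:1](/C)[O-:2].FC(F)(F)C(F)(F)[CH:8]=[CH2:3]>>CC(=O)[C@H:4]1[N:1](C)[O:2][C@H:8](C(F)(F)C(F)(F)F)[CH2:3]1`: C4-C3 forms and O2-C8 forms. Nothing breaks outright, but the double bonds give way: C4-N1 drops to a single bond and C3-C8 drops to a single bond. C4 carries the carbonyl group, C8 the pentafluoroethyl group, and C4, N1, O2, C8 and C3 make up the ring of the product. The step drawn here, read from left to right, is a 1,3-dipolar cycloaddition of a nitrone to an alkene. The transition state in question is endo, with the carbonyl group on C4 s-trans to the reacting C4-N1 double bond.

What has to be known next is the height of the climb, and a height means nothing until its terms are fixed. Which energy, counted from where, at which level, in which medium? How far does the number move when each of those terms changes? For a starting point, what follows is electronic energy at ωB97M-V/def2-TZVP on geometries from B3LYP-D3(BJ)/def2-SVP in the gas phase wherever nothing else is named, with each barrier counted from the separated molecules. On that footing the step has a barrier in electronic energy above the separated molecules at ωB97M-V/def2-TZVP//B3LYP-D3(BJ)/def2-SVP in the gas phase that comes to 12.2 kcal/mol.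

Is that bare electronic figure the one to quote? The first correction to check gives a barrier in electronic energy with zero-point energy above the separated molecules at ωB97M-V/def2-TZVP//B3LYP-D3(BJ)/def2-SVP in the gas phase that comes to 13.6 kcal/mol. A sceptic then asks about heat. The enthalpy of activation is the energy a mole of molecules must take up as heat at constant pressure to go from the separated reactants to the transition state. For this saddle point the calculation arrives at a barrier in enthalpy above the separated molecules at ωB97M-V/def2-TZVP//B3LYP-D3(BJ)/def2-SVP in the gas phase that comes to 12.9 kcal/mol. Free energy is a separate question, and the answer is a barrier in free energy (harmonic, 1 atm) above the separated molecules at ωB97M-V/def2-TZVP//B3LYP-D3(BJ)/def2-SVP in the gas phase that comes to 27.7 kcal/mol. Does that figure depend on how the low modes are handled? Handled the other way, the low modes bring a barrier in free energy (low modes after Grimme, 1 atm) above the separated molecules at ωB97M-V/def2-TZVP//B3LYP-D3(BJ)/def2-SVP in the gas phase that comes to 28.1 kcal/mol. The standard state remains to be checked, in both treatments. The step then carries a barrier in free energy (harmonic, 1 M) above the separated molecules at ωB97M-V/def2-TZVP//B3LYP-D3(BJ)/def2-SVP in the gas phase that comes to 25.8 kcal/mol and a barrier in free energy (low modes after Grimme, 1 M) above the separated molecules at ωB97M-V/def2-TZVP//B3LYP-D3(BJ)/def2-SVP in the gas phase that comes to 26.3 kcal/mol.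

What happens when only the level of theory changes? With the saddle point and the minima on both sides kept as optimised at B3LYP-D3(BJ)/def2-SVP, the barrier in electronic energy above the separated molecules in the gas phase comes to 6.1 kcal/mol at B3LYP-D3(BJ)/def2-SVP, 5.8 kcal/mol at B3LYP-D3(BJ)/6-31G(d), 8.2 kcal/mol at ωB97X-D/def2-SVP and 12.2 kcal/mol at ωB97M-V/def2-TZVP. Each alternative can also be read as a shift against the level that produced the geometries. Set against B3LYP-D3(BJ)/def2-SVP, B3LYP-D3(BJ)/6-31G(d)//B3LYP-D3(BJ)/def2-SVP moves the barrier, counted from the separated molecules, by 0.3 kcal/mol, which counts as about the same, both in electronic energy in the gas phase. Set against B3LYP-D3(BJ)/def2-SVP, ωB97X-D/def2-SVP//B3LYP-D3(BJ)/def2-SVP raises the barrier, counted from the separated molecules, by 2.1 kcal/mol, both in electronic energy in the gas phase.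

The last question is the medium: what does a continuum solvent do to the barrier? Going from the gas phase to a conductor-like polarizable continuum model of toluene at B3LYP-D3(BJ)/def2-SVP, in electronic energy, raises the barrier, counted from the separated molecules, by 1.5 kcal/mol, and going from the gas phase to the SMD (solvation model based on density) continuum model of toluene at B3LYP-D3(BJ)/def2-SVP, in electronic energy, raises the barrier, counted from the separated molecules, by 1.7 kcal/mol. For the other solvent, going from the gas phase to a conductor-like polarizable continuum model of acetonitrile at B3LYP-D3(BJ)/def2-SVP, in electronic energy, raises the barrier, counted from the separated molecules, by 2.8 kcal/mol, and going from the gas phase to the SMD (solvation model based on density) continuum model of acetonitrile at B3LYP-D3(BJ)/def2-SVP, in electronic energy, raises the barrier, counted from the separated molecules, by 2.0 kcal/mol.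

Where does the step lead? The path ends with a reaction energy of -23.2 kcal/mol in electronic energy between the minima at the two ends of the path at B3LYP-D3(BJ)/def2-SVP in the gas phase. The step closes with a reaction energy of -30.5 kcal/mol in electronic energy between the minima at the two ends of the path at ωB97M-V/def2-TZVP//B3LYP-D3(BJ)/def2-SVP in the gas phase.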